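The bonds to be made in `[CH2:1]=[S+:8][O-:3].CCC(=O)/[CH:4]=[CH:9]\C>>CCC(=O)[C@@H:4]1[O:3][S:8][CH2:1][C@@H:9]1C` are C1-C9 and O3-C4. As drawn, from left to right, this step is a 1,3-dipolar cycloaddition of a sulfine (a thiocarbonyl oxide) to an alkene. In the same step C1-S8 drops to a single bond, and C9-C4 drops to a single bond too. In the sulfine `[CH2:1]=[S+:8][O-:3]`, C1 is the methylene end, S8 the middle atom with the formal positive charge, and O3 the oxygen end with the formal negative charge. In the alkene `C/[CH:9]=[CH:4]\C(=O)CC`, C4 carries the propanoyl group and C9 the methyl group, and the two groups are drawn cis. C1 bonds to C9 and O3 bonds to C4, so a ring closes: `CCC(=O)[C@@H:4]1[O:3][S:8][CH2:1][C@@H:9]1C` has the ring C4, O3, S8, C1, C9, of five atoms. S8 stays joined to both C1 and O3 in that ring, and the drawn product carries no formal charges. The carbonyl group of the propanoyl chain is drawn alike on both sides. C4 and C9 are stereocentres in the drawn product. The transition state in the calculation is exo, with the carbonyl group of the propanoyl chain s-cis to the reacting C9-C4 double bond, and its reacting atoms form a ring of five atoms.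

Unless something else is named, an energy here is an electronic energy at B3LYP-D3(BJ)/def2-SVP in the gas phase, and a barrier is counted from the complex of the two partners. The bond orders are of Wiberg's kind, in the IAO basis. The atom pairs to watch along the path are C1 with C9 and O3 with C4. At 2% of the stretch of the path in which the bonds change the electronic energy at B3LYP-D3(BJ)/def2-SVP in the gas phase is 8.0 kcal/mol above the complex of the two partners, with C1-C9 at 2.63 Å (bond order 0.07), O3-C4 at 2.64 Å (0.05). The path has a single stage. Do the two new bonds change together or one after the other? Along the path C1-C9 changes before O3-C4. C1-C9 is half changed at 38% of the stretch of the path in which the bonds change, and O3-C4 is half changed at 61% of that stretch. Where does the transition state lie? The transition state comes at 37% of that stretch, and judged by how far the bond changes have come, the transition state is early. How high is the barrier of this step? The calculation assigns the step a barrier of 17.3 kcal/mol in electronic energy above the complex of the two partners at B3LYP-D3(BJ)/def2-SVP in the gas phase, and beside it stands a barrier of 26.0 kcal/mol in electronic energy above the complex of the two partners at ωB97M-V/def2-TZVP//B3LYP-D3(BJ)/def2-SVP in the gas phase. Which of the two new bonds has come further at the transition state? C1-C9 is further along than O3-C4 at the transition state. At the saddle point, the atoms to look at are again C1 and C9, then O3 and C4. At 37% of the stretch of the path in which the bonds change the electronic energy at B3LYP-D3(BJ)/def2-SVP in the gas phase is 17.3 kcal/mol above the complex of the two partners, with C1-C9 at 2.04 Å (bond order 0.48), O3-C4 at 2.42 Å (0.24). At 37% of that stretch the path is not yet at its end: the energy there lies 49.6 kcal/mol above the minimum at the product end of the path. The step has a reaction energy of -32.3 kcal/mol in electronic energy between the minima at the two ends of the path at B3LYP-D3(BJ)/def2-SVP in the gas phase. Oxidised sulfur needs a larger basis than def2-SVP. On the same geometries the more reliable ωB97M-V/def2-TZVP gives this step a reaction energy of -26.7 kcal/mol.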